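`F[C@@H:5]1[CH2:8][C:6](c2ccccc2)=[N:1]1`

The reactant as drawn is a four-membered ring with one nitrogen in it. Fluorine and one hydrogen sit on C5, which is bonded to N1 and to the methylene carbon C8. A phenyl group sits on C6, the ring's other neighbour of C8, and C6 is joined to N1 by a double bond.

The reaction as drawn is `F[C@@H:5]1[CH2:8][C:6](c2ccccc2)=[N:1]1>>F/[CH:5]=[N:1]\[C:6](c1ccccc1)=[CH2:8]`.

Reading across the arrow, C8-C5 breaks. C8-C6 rises to a double bond. N1-C5 rises to a double bond. C6-N1 drops to a single bond. The product is an open chain that keeps the fluorine on C5 and the phenyl group on C6, with a methylene end at C8. As drawn, from left to right, this step is a four-electron ring opening of a 1-azetine.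

How high is the saddle point between these two structures, and what exactly does that height refer to? Barriers are counted from the reactant at its lowest located minimum; unless something else is named they are given in electronic energy, in the gas phase, at ωB97M-V/def2-TZVP//B3LYP-D3(BJ)/def2-SVP. On this convention the step meets a barrier in electronic energy above the reactant at its lowest located minimum at ωB97M-V/def2-TZVP//B3LYP-D3(BJ)/def2-SVP in the gas phase that comes to 44.3 kcal/mol.

What becomes of that figure when the vibrations of both structures enter? The next kind of energy brings a barrier in electronic energy with zero-point energy above the reactant at its lowest located minimum at ωB97M-V/def2-TZVP//B3LYP-D3(BJ)/def2-SVP in the gas phase that comes to 42.3 kcal/mol. On the geometry's own level, going from electronic energy to electronic energy with zero-point energy at B3LYP-D3(BJ)/def2-SVP in the gas phase lowers the barrier, counted from the reactant at its lowest located minimum, by 2.0 kcal/mol.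

Where does enthalpy place the same saddle point? The step has a barrier in enthalpy above the reactant at its lowest located minimum at ωB97M-V/def2-TZVP//B3LYP-D3(BJ)/def2-SVP in the gas phase that comes to 42.3 kcal/mol. The matching shift on the geometry's own level is this: going from electronic energy to enthalpy at B3LYP-D3(BJ)/def2-SVP in the gas phase lowers the barrier, counted from the reactant at its lowest located minimum, by 2.0 kcal/mol.

And free energy? With every vibration treated as harmonic, the calculation arrives at a barrier in free energy (harmonic, 1 atm) above the reactant at its lowest located minimum at ωB97M-V/def2-TZVP//B3LYP-D3(BJ)/def2-SVP in the gas phase that comes to 42.4 kcal/mol. On the geometry's own level, going from electronic energy to free energy (harmonic, 1 atm) at B3LYP-D3(BJ)/def2-SVP in the gas phase lowers the barrier, counted from the reactant at its lowest located minimum, by 1.9 kcal/mol.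

How does the treatment of the low modes enter? Handled after Grimme, they give the step a barrier in free energy (low modes after Grimme, 1 atm) above the reactant at its lowest located minimum at ωB97M-V/def2-TZVP//B3LYP-D3(BJ)/def2-SVP in the gas phase that comes to 42.4 kcal/mol.

What about the standard state? The standard state of a free energy is the reference pressure of a gas, or the reference concentration of a dissolved species, at which that free energy is counted. Moved to a concentration, the harmonic treatment yields a barrier in free energy (harmonic, 1 M) above the reactant at its lowest located minimum at ωB97M-V/def2-TZVP//B3LYP-D3(BJ)/def2-SVP in the gas phase that comes to 42.4 kcal/mol. The low-mode treatment on that same footing yields a barrier in free energy (low modes after Grimme, 1 M) above the reactant at its lowest located minimum at ωB97M-V/def2-TZVP//B3LYP-D3(BJ)/def2-SVP in the gas phase that comes to 42.4 kcal/mol.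

From where is the climb counted? The figures so far share the starting point named at the outset. The path has a starting point of its own, the minimum at its reactant end. With that zero, the step has a barrier in electronic energy above the minimum at the reactant end of the path at ωB97M-V/def2-TZVP//B3LYP-D3(BJ)/def2-SVP in the gas phase that comes to 44.3 kcal/mol.

Where does the step lead, once the ring has opened to the chain?

The step has a reaction energy in electronic energy between the minima at the two ends of the path at B3LYP-D3(BJ)/def2-SVP in the gas phase that comes to -5.7 kcal/mol.

It also has a reaction energy in electronic energy between the minima at the two ends of the path at ωB97M-V/def2-TZVP//B3LYP-D3(BJ)/def2-SVP in the gas phase that comes to -0.8 kcal/mol.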